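`COC(=O)[C:7]1=[C:6](C(F)(F)F)[N:3](C)[C:10](=[O:1])[C:2]1=O>>COC(=O)[C:7](/[C:6](C(F)(F)F)=[N:3]/C)=[C:2]=O.[C-:10]#[O+:1]`

`COC(=O)[C:7]1=[C:6](c2cccc(F)c2)[N:3](C)[C:10](=[O:1])[C:2]1=[O:5]>>COC(=O)[C:7](/[C:6](c1cccc(F)c1)=[N:3]/C)=[C:2]=[O:5].[C-:10]#[O+:1]`

As drawn, from left to right, either reaction is a loss of carbon monoxide from a pyrrole-2,3-dione to an imidoylketene.

What stays the same in the trifluoromethyl member and the 3-fluorophenyl member is the ring: each reactant is a pyrrole-2,3-dione, a five-membered ring of one nitrogen and four carbons. Going round it, N3 carries a methyl group and is bonded to C10 and C6. C10 is a ring carbonyl carbon with its oxygen O1, and it is bonded to C2, the other ring carbonyl carbon. C2 is bonded to C7, which carries a methyl ester group, and C7 is joined to C6 by the ring's carbon-carbon double bond. Two bonds break in each reaction, N3-C10 and C10-C2, and no new bond forms between separate atoms. The ring opens to a chain: N3-C6 rises to a double bond, C7-C6 drops to a single bond, and C2-C7 rises to a double bond; in the departing carbon monoxide, C10-O1 rises to a triple bond. The one group changed sits on C6: a trifluoromethyl group in the trifluoromethyl member, a 3-fluorophenyl group in the 3-fluorophenyl member. C6 keeps its three neighbours; it stands next to N3, which loses its bond to C10. Each reaction gives two products: carbon monoxide, made of C10 and O1, and an imidoylketene, in which C2 and its oxygen form the ketene end, C7 carries the ester group, and C6 carries the changed group and the imine nitrogen N3 with its methyl group.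

The zero of both barriers is the reactant at its lowest located minimum; both kinds of energy rest on the geometries computed at B3LYP-D3(BJ)/def2-SVP, and the harmonic frequencies are computed there too; a gap is called only where it is larger than 1.0 kcal/mol; every barrier below is computed at B3LYP-D3(BJ)/def2-SVP in the gas phase; 298.15 K and 1 atm, ideal gas, are the conditions of the free energies. In electronic energy the calculation gives 43.3 kcal/mol for the trifluoromethyl member and 45.4 kcal/mol for the 3-fluorophenyl member; between the two lies a gap of 2.1 kcal/mol, the trifluoromethyl member being the lower. For the trifluoromethyl member the barrier in free energy is 39.3 kcal/mol, for the 3-fluorophenyl member it is 41.2 kcal/mol; between the two lies a gap of 1.9 kcal/mol, the trifluoromethyl member being the lower. The change from electronic energy to free energy moves the trifluoromethyl member's barrier by -4.0 kcal/mol and the 3-fluorophenyl member's by -4.2 kcal/mol; the 3-fluorophenyl member's barrier less the trifluoromethyl member's makes a gap of +2.1 kcal/mol before the change and of +1.9 kcal/mol after, a move of 0.2 kcal/mol. Over 202 counted pairs, made of 139 reactions of this class, the median size of a barrier's move is 4.6 kcal/mol, that of a gap's move 0.3 kcal/mol; 0.8 kcal/mol or less holds for eight of ten gaps; among the 139 pairs with a called gap in electronic energy the order is the same in free energy for 133, the other way round for none and too close to call for 6; the count holds this pair too. With a further pair of the class in view, the gap in free energy is usually found within 0.8 kcal/mol of the gap in electronic energy; against a gap's 0.3 kcal/mol, a barrier's own median move is 4.6 kcal/mol: twice as much or more; none of these numbers says how accurate the harmonic treatment is. With 0.2 kcal/mol, the move of this pair's gap lies within the 0.8 kcal/mol that eight of ten keep; the trifluoromethyl member has the lower barrier in electronic energy and in free energy alike: the order holds.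

How often such an estimate holds was counted on some computed cases of the class; for further cases it may hold less often.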